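Where on the way from open chain to ring does the saddle point of this step lie, and how high is it? The step is drawn as `C[C:9](/[CH:11]=[CH:6]\[CH:1]=[C:8](\c1cccnc1)[CH:7]=[CH2:10])=[CH2:3]>>C/[C:9]1=[CH:11]/[CH:6]=[CH:1]\[C:8](c2cccnc2)=[CH:7]/[CH2:10][CH2:3]1`. The step drawn here, read from left to right, is an 8 pi electrocyclic ring closure of an octatetraene. The overall barrier would be counted from the lowest conformer of the tetraene; the reactant end of the computed path is a coiled form of the chain that lies above that conformer, so a height counted from that end is smaller and is not the overall barrier of the reaction.

The drawing shows four double bonds in a row along the chain: C9-C3, C6-C11, C8-C1 and C10-C7. C10 and C3 are the two methylene ends of this row, and C10-C3 forms. The drawn product is a ring of eight carbon atoms. No bond is drawn as breaking. Instead, C9-C3, C6-C11, C8-C1 and C10-C7 drop to single bonds, while C11-C9, C1-C6 and C7-C8 rise to double bonds. C9, next to C3, bears a methyl group; C8, joined to C10 through C7, bears a pyridine ring. How close are the two methylene ends at the saddle point, and what has happened along the chain by then?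

The optimised saddle point has C10-C3 at 2.35 Å at the transition state, and the finished ring has C10-C3 at 1.53 Å at the product end of the path. Charges are IAO charges and bond orders are Wiberg bond orders in the IAO basis, at B3LYP-D3(BJ)/def2-SVP. The new contact carries a C10-C3 bond order of 0.28 at the transition state, and C10-C3 has covered 24% of the way to its product bond order. The saddle point is early. Along the chain, C7-C8, C1-C6 and C11-C9, drawn double in the ring, show a C7-C8 bond order of 1.28 at the transition state, a C1-C6 bond order of 1.34 and a C11-C9 bond order of 1.29. The outer bonds, drawn double in the chain, show a C10-C7 bond order of 1.58 and a C9-C3 bond order of 1.54. The inner pair C8-C1 and C6-C11 shows a C8-C1 bond order of 1.45 and a C6-C11 bond order of 1.52.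

Do the two methylene ends differ in charge as they meet? The calculation places a charge of -0.25 e on C10 at the reactant end of the path and a charge of -0.24 e on C10 at the transition state. The other end carries a charge of -0.27 e on C3 at the reactant end of the path and a charge of -0.25 e on C3 at the transition state.

How high is the climb, and where does it end? Energies are given in electronic energy at ωB97M-V/def2-TZVP//B3LYP-D3(BJ)/def2-SVP in the gas phase and a barrier is counted from the minimum at the reactant end of the path, unless something else is named. Level after level on the same structures (the saddle point and the minima on both sides, from B3LYP-D3(BJ)/def2-SVP), the barrier in electronic energy above the minimum at the reactant end of the path in the gas phase reads 1.4 kcal/mol at B3LYP-D3(BJ)/def2-SVP, 3.0 kcal/mol at M06-2X/6-31G(d), 4.0 kcal/mol at M06-2X/def2-TZVP, 4.6 kcal/mol at ωB97X-D/def2-TZVP and 5.0 kcal/mol at ωB97M-V/def2-TZVP. The step ends with a -27.6 kcal/mol reaction energy in electronic energy between the minima at the two ends of the path at ωB97M-V/def2-TZVP//B3LYP-D3(BJ)/def2-SVP in the gas phase.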